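The forecaster could see the drawn structures, the list of bonds that change, the level and the medium, and could see no computed number. The step as drawn is `CCCc1ccc[n:9]c1.[CH2:8]1[O:2][O:5]1>>CCCc1ccc[n+:9]([O-:2])c1.[CH2:8]=[O:5]`. As drawn, from left to right, this step is an oxidation of a pyridine at nitrogen to its N-oxide by a dioxirane. Partner A is `CCCc1ccc[n:9]c1`, which bears N9, and partner B is `[CH2:8]1[O:2][O:5]1`, which bears O2, O5 and C8.

Partner A is a six-membered ring with one nitrogen, N9, and a propyl chain on the ring carbon next but one to N9. Partner B is a three-membered ring of C8, O2 and O5, so each oxygen is bonded to the other oxygen and to C8. Reading across the arrow, the N9-O2 bond forms, while the O2-O5 bond and the O2-C8 bond break. The O5-C8 bond rises to a double bond, which makes formaldehyde. O2 ends up on N9, with a formal positive charge on the nitrogen and a formal negative charge on the oxygen.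

From these structures the forecaster pictured the lone pair of N9 attacking O2 along the line of the O2-O5 bond. The forecaster reasoned that opening the three-membered ring and trading a weak peroxide bond for a strong carbonyl double bond would make the step strongly exothermic. From this the forecaster inferred an early transition state. It expected the N9-O2 bond to be still long there and the O2-O5 bond to be stretched only modestly. The forecaster judged the barrier to be low because a nitrogen lone pair should be a better nucleophile than a carbon-carbon double bond. With no methyl groups on C8, the peroxide oxygen should be open to attack. The propyl group was expected to add only a slight push at N9.

Now to the calculation, starting with the energies. For these, the level is ωB97M-V/def2-TZVP//B3LYP-D3(BJ)/def2-SVP in the gas phase, the energies are given in electronic energy and a barrier is counted from the separated molecules, unless something else is named. Across the whole step the calculation has a reaction energy that comes to -28.0 kcal/mol between the separate, relaxed molecules of the two sides, in electronic energy at ωB97M-V/def2-TZVP//B3LYP-D3(BJ)/def2-SVP in the gas phase.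

How high is the climb on the way there? Level after level on the same structures (the saddle point and the minima on both sides, from B3LYP-D3(BJ)/def2-SVP), the barrier in electronic energy above the separated molecules in the gas phase reads 9.0 kcal/mol at B3LYP-D3(BJ)/def2-SVP, 23.2 kcal/mol at M06-2X/6-31G(d), 23.1 kcal/mol at M06-2X/def2-TZVP, 18.3 kcal/mol at ωB97X-D/def2-TZVP and 19.7 kcal/mol at ωB97M-V/def2-TZVP. The blind forecast of 10.0 kcal/mol for the barrier in electronic energy above the separated molecules at ωB97M-V/def2-TZVP//B3LYP-D3(BJ)/def2-SVP in the gas phase turned out 9.7 kcal/mol too low.

The surrounding medium also bears on that climb, and two of the continuum models make the point. At B3LYP-D3(BJ)/def2-SVP, in electronic energy, the SMD (solvation model based on density) continuum model of acetonitrile in place of the gas phase lowers the barrier, counted from the separated molecules, by 6.8 kcal/mol. At B3LYP-D3(BJ)/def2-SVP, in electronic energy, the SMD (solvation model based on density) continuum model of toluene in place of the gas phase lowers the barrier, counted from the separated molecules, by 3.8 kcal/mol.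

The geometry of the saddle point comes next, beginning with the peroxide bond that has to break. Partner B enters with O2-O5 measuring 1.49 Å at the reactant end of the path, and the saddle point has O2-O5 measuring 1.94 Å at the transition state. The forecast of 1.85 Å for O2-O5 turned out 0.09 Å too short, which counts as a hit.

The attacking nitrogen is the other half of the transfer. The optimised saddle point has N9-O2 measuring 1.78 Å. The forecast of 2.02 Å for N9-O2 turned out 0.24 Å too long. The finished N-oxide carries N9-O2 measuring 1.28 Å at the product end of the path.

The ring bond from O2 to carbon is the other one that has to break. Partner B has O2-C8 measuring 1.38 Å at the reactant end of the path, and the saddle point has O2-C8 measuring 1.45 Å at the transition state.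

Lengths alone leave open how much of each bond is still there. By bond order is meant the Wiberg bond order in the IAO basis, by charge the IAO charge, at B3LYP-D3(BJ)/def2-SVP. With those two measures in hand, the saddle point can be read bond by bond. The structure has N9-O2 with a bond order of 0.50 at the transition state, O2-O5 with a bond order of 0.45 and O2-C8 with a bond order of 0.84. For the carbonyl in the making, the same structure has O5-C8 with a bond order of 1.18. The bond order of O2-C8 at the transition state, 0.84, is larger than that of O2-O5, 0.45.

Charge has also moved between the two molecules by this point. Partner A has given up 0.48 e of charge at the transition state, and partner B has taken up 0.48 e of charge at the transition state. On partner A the atom to watch is N9. The calculation has N9 with a charge of -0.28 e at the reactant end of the path and then N9 with a charge of -0.01 e at the transition state. On partner B the atom to watch is O5. Here the calculation has O5 with a charge of -0.23 e at the reactant end of the path and then O5 with a charge of -0.48 e at the transition state.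

How far has each bond come on its way from one side of the arrow to the other? N9-O2 has covered 40% of the way to its product bond order. O2-O5 has covered 56% of the way to its product bond order, and O2-C8 has covered 13% of the way to its product bond order. The three forming and breaking bonds have made 36% of their change in bond order on average, with a synchronicity of 0.68 at the transition state. Along the path O2-O5 changes before O2-C8, and the path has a single stage. The blind forecast that the transition state would be early holds: the transition state is early.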